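The groups at the reacting atoms can be read straight from the drawn reaction, `COC(=O)C[N-:4]/[N+:5](C)=[N:6]/C.C[CH:7]=[CH2:2]>>COC(=O)C[N:4]1[N:5](C)[N:6](C)[CH2:2][C@@H:7]1C`. The step drawn here, read from left to right, is a 1,3-dipolar cycloaddition of an azimine to an alkene. The azimine `C/[N:6]=[N+:5](\C)[N-:4]CC(=O)OC` is an open chain of three nitrogen atoms, N4, N5 and N6, and each of them carries one carbon substituent. N4, an end of the chain, bears the formal negative charge and a methylene group, and that methylene carbon carries a methyl ester group, which places the ester group next to the reacting atom and not on it. N5, the central atom, bears the formal positive charge and a methyl group. N6, the other end, also bears a methyl group. As drawn, N5 and N6 are joined by a double bond, and N4 and N5 by a single bond. The alkene `[CH2:2]=[CH:7]C` is propene: C7 carries a methyl group and one hydrogen, and C2 is its methylene end with two hydrogens. As drawn, N6 joins the methylene end C2, and N4 joins the methyl-bearing C7, so N6-C2 and N4-C7 are the two new bonds. In the same step, C2-C7 drops to a single bond and N6-N5 drops to a single bond. At the saddle point the reacting atoms form a ring of five atoms, and the shape is endo. The product `COC(=O)C[N:4]1[C@@H:7](C)[CH2:2][N:6](C)[N:5]1C` is a neutral five-membered ring of three nitrogen and two carbon atoms; C7 is now a drawn stereocentre bearing N4, its methyl group and one hydrogen, and C2 bears N6 and two hydrogens. The geometries come from B3LYP-D3(BJ)/def2-SVP; the barriers, electronic energies in the gas phase, count from the separated molecules. +6.4 kcal/mol: by so much this step's barrier moves from B3LYP-D3(BJ)/def2-SVP, 21.4 kcal/mol, to ωB97M-V/def2-TZVP, 27.8 kcal/mol. That move has a median of +7.6 kcal/mol in its class (154 steps computed alike) and runs from +5.4 kcal/mol to +9.5 kcal/mol in eight of ten: this step lies inside that span. What to allow for on a next step of this class computed alike: 2.2 kcal/mol around the barrier at B3LYP-D3(BJ)/def2-SVP with the class's median added, as in eight of ten or more of these steps. Held against this step: the sum, 29.0 kcal/mol, lies 1.2 kcal/mol from the barrier at ωB97M-V/def2-TZVP, 27.8 kcal/mol: inside the allowance.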